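Which groups sit on or next to the reacting atoms of `Fc1cc(F)cc([N+:6]([CH-:3][CH:2]=[CH2:5])=[CH2:9])c1>>Fc1cc(F)cc([N:6]2[CH:3]=[CH:2][CH2:5][CH2:9]2)c1`? The two carbons that meet, C5 and C9, are both bare methylene ends. Next to C9 stands N6, which carries a formal positive charge and a phenyl ring with a fluorine atom at each meta position. Next to C5 stands C2, the inner carbon of a vinyl group, and that group is attached to C3, which carries a formal negative charge.

As drawn, from left to right, this step is a 1,5-electrocyclisation of a C-vinyl azomethine ylide.

What stands on each side? The left side is one molecule, a neutral ylide whose two formal charges lie on adjacent atoms, N6 and C3. The right side is also one molecule, a dihydropyrrole with the difluorophenyl group on its nitrogen and with no formal charge anywhere.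

Which bond is new on the product side? C5-C9 forms, and it is the one new bond between the labelled atoms. Which bond is gone? As drawn, none breaks.

What becomes of the bonds between the other reacting atoms? N6-C9 drops to a single bond. C2-C5 drops to a single bond as well. C3-C2 rises to a double bond.

What ring results? The product has a ring of five members. Its atoms, in order, are N6, C3, C2, C5 and C9.

Each reaction energy is the difference between the reactant and the product, each at its lowest located minimum: what the product side has, less what the reactant side has; the geometries, the harmonic frequencies and the energies all come from one level, B3LYP-D3(BJ)/def2-SVP in the gas phase; throughout this class one molecule becomes another. In electronic energy the reaction energy is -45.4 kcal/mol, with zero-point energy -42.9 kcal/mol: this step's correction comes to +2.5 kcal/mol. With the count of molecules unchanged no vibration is won from free motion or lost to it; each vibration holds zero-point energy even at absolute zero, and the correction comes from how stiff the vibrations are on either side. Taking every class together, over 14,077 computed steps in which one molecule becomes another, none larger than 26 non-hydrogen atoms, the corrections centre on a median of 0.0 kcal/mol, with four in five between -0.9 kcal/mol and +1.8 kcal/mol; for any such step of a class not counted here the electronic reaction energy stands as the estimate; margin 1.8 kcal/mol. For the 124 steps counted in this class alone the correction has a median of +2.1 kcal/mol and spans +1.8 kcal/mol to +2.5 kcal/mol in four cases of five; this step's own correction lies at the upper end of that range. To estimate the reaction energy with zero-point energy of a further step of this class, add 2.1 kcal/mol to its electronic reaction energy and allow 0.4 kcal/mol, that range's farthest reach from its median; what the margin covers is the correction's spread, not the error of a reaction energy. On this step the coarser rule adds nothing: -45.4 kcal/mol against -42.9 kcal/mol computed, 2.5 kcal/mol apart, outside the coarser rule's margin of 1.8 kcal/mol. With the class known, -45.4 kcal/mol plus 2.1 kcal/mol comes to -43.3 kcal/mol, which leaves 0.4 kcal/mol to the computed -42.9 kcal/mol, inside the class's margin of 0.4 kcal/mol; here the class's rule comes nearer.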